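Two reactions side by side: `CC(C)(C)[C:7]#[N+:2][CH-:8][C:5](C)=[CH2:9]>>CC(C)(C)[C:7]1=[N:2][CH:8]=[C:5](C)[CH2:9]1` and `COC(=O)c1ccc([C:7]#[N+:2][CH-:8][C:5](C)=[CH2:9])cc1>>COC(=O)c1ccc([C:7]2=[N:2][CH:8]=[C:5](C)[CH2:9]2)cc1`.

Taken from left to right as drawn, each of the two reactions is a 1,5-electrocyclisation of a C-vinyl nitrile ylide.

One change separates the two structures: the group on C7, a tert-butyl group in the tert-butyl member and a 4-(methoxycarbonyl)phenyl group in the 4-(methoxycarbonyl)phenyl member. On the left-hand side of each stands an open chain: C7 triple-bonded to N2, N2 bonded to C8, C8 bonded to C5, and C5 double-bonded to the methylene end C9. That chain carries two formal charges, plus on N2 and minus on C8. On the right-hand side of each stands a neutral five-membered ring of C7, N2, C8, C5 and C9. The bond changes are the same for both members. C7-C9 forms and closes the ring; it is the one new bond, and no pair of atoms loses its bond outright. C7-N2 drops from a triple to a double bond, C5-C9 drops to a single bond, and C8-C5 rises to a double bond. The varied group sits directly on C7, an atom whose bonds change, on both sides of the reaction. In the tert-butyl member, the quaternary carbon of the group is the atom bonded to C7. In the 4-(methoxycarbonyl)phenyl member, a carbon of the benzene ring is bonded to C7, and the ester group stands para to C7 on that ring.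

Right-hand side less left-hand side, taken between the reactant and the product, each at its lowest located minimum: that is either member's reaction energy; gas phase and electronic energy are common to the four reaction energies; lower means more negative or less positive, and a lower member is named only where the two differ by more than 1.0 kcal/mol; structures are not part of the comparison: reactants and products are those optimised at B3LYP-D3(BJ)/def2-SVP for both levels.

At B3LYP/def2-SVP, -38.9 kcal/mol is computed as the reaction energy of the tert-butyl member, -42.3 kcal/mol as that of the 4-(methoxycarbonyl)phenyl member, so that the 4-(methoxycarbonyl)phenyl member lies 3.4 kcal/mol lower.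

The reaction energies at B3LYP-D3(BJ)/def2-SVP are -40.1 kcal/mol (the tert-butyl member) and -43.3 kcal/mol (the 4-(methoxycarbonyl)phenyl member); the difference comes to 3.2 kcal/mol, and the lower value belongs to the 4-(methoxycarbonyl)phenyl member.

Run the 4-(methoxycarbonyl)phenyl member's reaction forwards and the tert-butyl member's backwards, on paper: the energy of that exchange is the 4-(methoxycarbonyl)phenyl member's reaction energy less the tert-butyl member's.

The shifts from B3LYP/def2-SVP to B3LYP-D3(BJ)/def2-SVP are -1.2 kcal/mol (the tert-butyl member) and -1.0 kcal/mol (the 4-(methoxycarbonyl)phenyl member); that takes the difference from -3.4 kcal/mol to -3.2 kcal/mol: a change of 0.2 kcal/mol.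

In this class, where 121 pairs of 108 reactions are counted, one reaction energy shifts by 0.9 kcal/mol and a pair's difference by 0.5 kcal/mol (median sizes); in eight pairs out of ten the difference changes by 0.9 kcal/mol at most; a lower member is named at B3LYP/def2-SVP in 87 pairs; at B3LYP-D3(BJ)/def2-SVP that member stays lower in 78, gives way in none, and the call is too close in 9; this pair is one of the pairs counted for the class.

Given a further pair from this class, the difference at B3LYP/def2-SVP serves as the estimate at B3LYP-D3(BJ)/def2-SVP, to within 0.9 kcal/mol eight times out of ten; in 78 of the 87 ranked pairs the lower member stays the same; one reaction energy alone shifts by 0.9 kcal/mol in the median, more than the 0.5 kcal/mol of a difference but short of double; the counts compare one setting with the other and give no verdict on either level.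

In this pair the difference changes by 0.2 kcal/mol, within the rule's 0.9 kcal/mol; and the 4-(methoxycarbonyl)phenyl member keeps the lower reaction energy from B3LYP/def2-SVP to B3LYP-D3(BJ)/def2-SVP.

How often such an estimate holds was counted on some computed cases of the class; for further cases it may hold less often.

On the same geometries the more reliable ωB97M-V/def2-TZVP gives reaction energies of -48.7 kcal/mol for the tert-butyl member and -51.0 kcal/mol for the 4-(methoxycarbonyl)phenyl member.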